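Draw the two partners side by side and look at the ends that have to join. The diene `CS(=O)(=O)/[CH:2]=[CH:9]/[CH:5]=[CH2:1]` carries a methylsulfonyl group on its terminal carbon C2, and its other terminus, C1, is a bare methylene end. Between them stand C9 and C5, each with one hydrogen. The dienophile `N#C/[CH:4]=[CH:3]/C#N` has a cyano group on each of its alkene carbons, C3 and C4, and those two groups are drawn trans across the double bond. The whole change reads `CS(=O)(=O)/[CH:2]=[CH:9]/[CH:5]=[CH2:1].N#C/[CH:4]=[CH:3]/C#N>>CS(=O)(=O)[C@H:2]1[CH:9]=[CH:5][CH2:1][C@H:4](C#N)[C@H:3]1C#N`. C1-C4 forms and C2-C3 forms, C5-C9 rises to a double bond, and C1-C5, C9-C2 and C4-C3 each drop to a single bond. The product has a ring of six carbons, with the sulfonyl group on C2 and the cyano groups on C3 and C4.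

Both paths make exactly this set of bonds. What separates them is the configuration of the product: path 1 ends at `CS(=O)(=O)[C@H:2]1[CH:9]=[CH:5][CH2:1][C@@H:4](C#N)[C@@H:3]1C#N` and path 2 at `CS(=O)(=O)[C@H:2]1[CH:9]=[CH:5][CH2:1][C@H:4](C#N)[C@H:3]1C#N`. Compare the two drawings: C2 keeps its configuration, and C3 and C4 both carry the opposite one.

The forecaster reasoned that the space around the large sulfonyl group on C2 would separate the two paths. In path 2 the cyano group on C3 was expected to lie close to that group and to pass near its oxygens while C2-C3 was forming. In path 1 the cyano group on C3 should face away from the sulfonyl group. The forecaster expected that path 1 would have the lower barrier.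

Unless something else is named, an energy here is an electronic energy at ωB97M-V/def2-TZVP on geometries from B3LYP-D3(BJ)/def2-SVP in the gas phase, and a barrier is counted from the separated molecules. On the two barriers, the blind forecast that path 1 would have the lower barrier does not hold: the barrier in electronic energy above the separated molecules at ωB97M-V/def2-TZVP//B3LYP-D3(BJ)/def2-SVP in the gas phase on path 2, 18.1 kcal/mol, and that on path 1, 17.6 kcal/mol, are about the same. Set side by side, the barrier in electronic energy above the separated molecules at ωB97M-V/def2-TZVP//B3LYP-D3(BJ)/def2-SVP in the gas phase of path 1 and that of path 2 lie 0.5 kcal/mol apart, which counts as about the same, and path 1 and path 2 lie too close to name a winner.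

Next come the transition states, and the yardstick for them is bond order: the bond orders are of Wiberg's kind, in the IAO basis, at B3LYP-D3(BJ)/def2-SVP. Each transition state has its reacting atoms in a ring of six atoms: C1, C4, C3, C2, C9 and C5. As for the position along the path, the transition state is early in both paths. For the two new bonds on path 2, at the transition state of path 2, C1-C4 and C2-C3 are about equally far along. Across the pair, the two paths are about the same in the mean share of their change in bond order that the two forming bonds have made, the share of its change in bond order that C1-C4 has made, the share of its change in bond order that C2-C3 has made and the synchronicity, all at the transition state.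

The method behind the geometries has its own pair of numbers. The calculation arrives at a barrier on path 2 of 10.4 kcal/mol in electronic energy above the separated molecules at B3LYP-D3(BJ)/def2-SVP in the gas phase. Beside that stands a barrier on path 1 of 9.4 kcal/mol in electronic energy above the separated molecules at B3LYP-D3(BJ)/def2-SVP in the gas phase.

That leaves the two stereoisomers at the end of the fork: the reaction energy in electronic energy between the separate, relaxed molecules of the two sides at ωB97M-V/def2-TZVP//B3LYP-D3(BJ)/def2-SVP in the gas phase on path 2, -47.5 kcal/mol, is lower than that on path 1, -46.2 kcal/mol.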